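In the reactant `[CH2:2]=[N+:9](C)[B-:1](F)(F)[CH2:6]/[CH:4]=[CH:3]/C`, boron B1 bears two fluorine atoms, the nitrogen N9 and the methylene carbon C6, and it carries a formal negative charge. N9 bears a methyl group and the formal positive charge, and a double bond joins it to the methylene carbon C2. From C6 the chain runs on to the double bond between C4 and C3, and C3 bears a methyl group. The step as drawn is `C[N+:9](=[CH2:2])[B-:1](F)(F)[CH2:6]/[CH:4]=[CH:3]/C>>C[N:9]([CH2:2][C@@H:3](C)[CH:4]=[CH2:6])[B:1](F)F`. The step drawn here, read from left to right, is a transfer of the allyl group from boron to the imine carbon within the adduct of an allylborane with an imine, over a ring of six, giving an aminoborane. C3-C2 forms, C6-B1 breaks, C4-C6 rises to a double bond, C3-C4 drops to a single bond, and N9-C2 drops to a single bond. At the transition state the reacting atoms form a ring of six atoms in a boat shape.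

How high is the climb to this saddle point? What becomes of that figure when the kind of energy changes, and when the starting point of the count moves? The level is ωB97M-V/def2-TZVP//B3LYP-D3(BJ)/def2-SVP in the gas phase, the energies are given in electronic energy and a barrier is counted from the reactant at its lowest located minimum, unless something else is named. On this convention the step has a barrier that comes to 15.3 kcal/mol in electronic energy above the reactant at its lowest located minimum at ωB97M-V/def2-TZVP//B3LYP-D3(BJ)/def2-SVP in the gas phase.

With zero-point energy included, the step shows a barrier that comes to 15.5 kcal/mol in electronic energy with zero-point energy above the reactant at its lowest located minimum at ωB97M-V/def2-TZVP//B3LYP-D3(BJ)/def2-SVP in the gas phase. At B3LYP-D3(BJ)/def2-SVP in the gas phase, electronic energy with zero-point energy in place of electronic energy moves the barrier, counted from the reactant at its lowest located minimum, by 0.2 kcal/mol: the two values count as about the same. The enthalpy of activation is the enthalpy of the transition state minus that of the reactant, each with its zero-point and thermal energy included. The next kind of energy gives a barrier that comes to 14.7 kcal/mol in enthalpy above the reactant at its lowest located minimum at ωB97M-V/def2-TZVP//B3LYP-D3(BJ)/def2-SVP in the gas phase. At B3LYP-D3(BJ)/def2-SVP in the gas phase, enthalpy in place of electronic energy moves the barrier, counted from the reactant at its lowest located minimum, by 0.6 kcal/mol: the two values count as about the same. Passing to free energy, the step has a barrier that comes to 17.3 kcal/mol in free energy (harmonic, 1 atm) above the reactant at its lowest located minimum at ωB97M-V/def2-TZVP//B3LYP-D3(BJ)/def2-SVP in the gas phase. At B3LYP-D3(BJ)/def2-SVP in the gas phase, free energy (harmonic, 1 atm) in place of electronic energy raises the barrier, counted from the reactant at its lowest located minimum, by 2.0 kcal/mol. The treatment of the low modes is the next choice, and it brings a barrier that comes to 16.7 kcal/mol in free energy (low modes after Grimme, 1 atm) above the reactant at its lowest located minimum at ωB97M-V/def2-TZVP//B3LYP-D3(BJ)/def2-SVP in the gas phase. At B3LYP-D3(BJ)/def2-SVP in the gas phase, free energy (low modes after Grimme, 1 atm) in place of electronic energy raises the barrier, counted from the reactant at its lowest located minimum, by 1.4 kcal/mol. The standard state remains. With the harmonic treatment, the other standard state gives a barrier that comes to 17.3 kcal/mol in free energy (harmonic, 1 M) above the reactant at its lowest located minimum at ωB97M-V/def2-TZVP//B3LYP-D3(BJ)/def2-SVP in the gas phase. With the low modes after Grimme, it gives a barrier that comes to 16.7 kcal/mol in free energy (low modes after Grimme, 1 M) above the reactant at its lowest located minimum at ωB97M-V/def2-TZVP//B3LYP-D3(BJ)/def2-SVP in the gas phase.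

From where is the barrier counted? Every figure so far starts from the reactant at its lowest located minimum. The minimum at the reactant end of the path is a starting point of its own, and from it the step has a barrier that comes to 14.5 kcal/mol in electronic energy above the minimum at the reactant end of the path at ωB97M-V/def2-TZVP//B3LYP-D3(BJ)/def2-SVP in the gas phase.

Where does the step lead? The path ends with a -23.1 kcal/mol reaction energy in electronic energy between the minima at the two ends of the path at B3LYP-D3(BJ)/def2-SVP in the gas phase. The step also has a -24.8 kcal/mol reaction energy in electronic energy between the minima at the two ends of the path at ωB97M-V/def2-TZVP//B3LYP-D3(BJ)/def2-SVP in the gas phase.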